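I start with the drawing. The step as drawn is `Cl[C:5]1=[CH:7]C[CH:2]=[CH:8]1.COc1ccccc1[CH:6]=[O:4]>>COc1ccccc1[C@H:6]1[C@H:7]2C[C@H:2]([CH:8]=[C:5]2Cl)[O:4]1`. On the left stands a five-membered ring with chlorine on C5. C5 is double-bonded to C7 and singly bonded to C8, and C8 is double-bonded to C2. A methylene group joins C7 to C2. So chlorine sits on a ring carbon right next to the reacting carbon C7, while C2 bears hydrogen. The partner is a benzene ring carrying a formyl group, with C6 double-bonded to O4. A methoxy group stands on the ring carbon next to the one that holds C6.

Now the bonds. Two bonds form: C7-C6 and C2-O4. C5-C8 rises to a double bond. C7-C5 drops to a single bond, C8-C2 drops to a single bond, and C6-O4 drops to a single bond. In the product, chlorine is still on C5, the methylene group bridges C7 and C2, and O4 links C2 to C6.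

As drawn, from left to right, this step is a hetero-Diels-Alder reaction of a diene with a heterodienophile.

I fix the geometry next. The saddle point and the minima on both sides were optimised at B3LYP-D3(BJ)/def2-SVP, and every other level is a single point on those structures. At the saddle point the reacting atoms form a ring of six atoms, and the shape is exo.

Three questions are open. What does going to each other level do to the barrier? What barrier stands at each level? And what reaction energy goes with each?

I need my convention in place. Unless something else is named, an energy here is an electronic energy at B3LYP-D3(BJ)/def2-SVP in the gas phase and a barrier is counted from the separated molecules.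

I take the shifts one at a time and begin with a level that has no dispersion term. Going from B3LYP-D3(BJ)/def2-SVP to B3LYP/6-31G(d)//B3LYP-D3(BJ)/def2-SVP, in electronic energy in the gas phase, raises the barrier, counted from the separated molecules, by 8.8 kcal/mol. Now I take that same basis set with the dispersion term. Going from B3LYP-D3(BJ)/def2-SVP to B3LYP-D3(BJ)/6-31G(d)//B3LYP-D3(BJ)/def2-SVP, in electronic energy in the gas phase, moves the barrier, counted from the separated molecules, by 0.4 kcal/mol: the two values count as about the same. Then I keep this functional and change the basis set. Going from B3LYP-D3(BJ)/def2-SVP to B3LYP-D3(BJ)/def2-TZVP//B3LYP-D3(BJ)/def2-SVP, in electronic energy in the gas phase, raises the barrier, counted from the separated molecules, by 4.1 kcal/mol. Now another functional on that basis set. Going from B3LYP-D3(BJ)/def2-SVP to PBE0-D3(BJ)/def2-TZVP//B3LYP-D3(BJ)/def2-SVP, in electronic energy in the gas phase, moves the barrier, counted from the separated molecules, by 0.4 kcal/mol: the two values count as about the same. One functional remains. Going from B3LYP-D3(BJ)/def2-SVP to ωB97M-V/def2-TZVP//B3LYP-D3(BJ)/def2-SVP, in electronic energy in the gas phase, raises the barrier, counted from the separated molecules, by 2.9 kcal/mol.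

I have the shifts, so I write down the barriers in the same order. One set of structures, the saddle point and the minima on both sides as optimised at B3LYP-D3(BJ)/def2-SVP, gives a barrier in electronic energy above the separated molecules in the gas phase of 15.9 kcal/mol at B3LYP-D3(BJ)/def2-SVP, 24.7 kcal/mol at B3LYP/6-31G(d), 15.5 kcal/mol at B3LYP-D3(BJ)/6-31G(d), 20.0 kcal/mol at B3LYP-D3(BJ)/def2-TZVP, 15.5 kcal/mol at PBE0-D3(BJ)/def2-TZVP and 18.8 kcal/mol at ωB97M-V/def2-TZVP.

Now the other end of the path. I walk through the same levels once more, this time for the reaction energy. My starting value is a -8.1 kcal/mol reaction energy in electronic energy between the separate, relaxed molecules of the two sides at B3LYP-D3(BJ)/def2-SVP in the gas phase. Next comes a -0.3 kcal/mol reaction energy in electronic energy between the separate, relaxed molecules of the two sides at B3LYP/6-31G(d)//B3LYP-D3(BJ)/def2-SVP in the gas phase. Then I note a -8.8 kcal/mol reaction energy in electronic energy between the separate, relaxed molecules of the two sides at B3LYP-D3(BJ)/6-31G(d)//B3LYP-D3(BJ)/def2-SVP in the gas phase. After it I write down a -2.0 kcal/mol reaction energy in electronic energy between the separate, relaxed molecules of the two sides at B3LYP-D3(BJ)/def2-TZVP//B3LYP-D3(BJ)/def2-SVP in the gas phase. The next value is a -12.4 kcal/mol reaction energy in electronic energy between the separate, relaxed molecules of the two sides at PBE0-D3(BJ)/def2-TZVP//B3LYP-D3(BJ)/def2-SVP in the gas phase. I finish with a -11.5 kcal/mol reaction energy in electronic energy between the separate, relaxed molecules of the two sides at ωB97M-V/def2-TZVP//B3LYP-D3(BJ)/def2-SVP in the gas phase.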